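I start where the forecaster started. It could see the structures, the bonds that change, the level and the medium. It could see no number of the calculation. Here is the step as drawn: `CO[B:9](OC)[CH2:1][C:5](c1c(F)c(F)c(F)c(F)c1F)=[O:8]>>CO[B:9](OC)[O:8][C:5](c1c(F)c(F)c(F)c(F)c1F)=[CH2:1]`. As drawn, from left to right, this step is a 1,3-shift of boron from carbon to oxygen in an alpha-boryl ketone.

I read the left side atom by atom. B9 carries two methoxy groups and is bound to C1. C1 is a methylene carbon joined to C5. C5 is the carbonyl carbon, double-bonded to O8, and it also carries the pentafluorophenyl ring. On the right side B9 sits on O8, and C1 is a methylene end double-bonded to C5. So B9-O8 forms and B9-C1 breaks. C1-C5 rises to a double bond. C5-O8 drops to a single bond. No bond to the ring changes.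

Now the reasoning that came from those structures. The forecaster pictured the boron bridging C1 and O8 at the saddle point. It reasoned that boron with two alkoxy groups would be acidic enough to be pulled toward O8. It argued that the empty orbital on boron would take up a lone pair from O8. The forecaster thought that the two methoxy groups would blunt that acidity. It assumed that the pentafluorophenyl group would weaken O8 as a donor and would also stabilise the developing enolate-like character. The forecaster judged that these two effects would largely cancel. It reasoned its way from there to a figure for the barrier. At the saddle point the boron-carbon bond should be stretched but unbroken, and the boron-oxygen bond should already be formed in good part. The forecaster reasoned that the product would be stabilised by a boron-oxygen bond stronger than the boron-carbon bond it replaces. It judged that the bridging geometry would be balanced enough to call the transition state central.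

That is the whole forecast. I turn to the calculation now and take one question at a time.

I take the boron-carbon bond and start from B9-C1 at 1.60 Å at the reactant end of the path. Next comes B9-C1 at 1.88 Å at the transition state. The forecast of 1.98 Å for B9-C1 was 0.10 Å too long, which counts as a hit.

I turn to the boron-oxygen bond, where the optimised saddle point has B9-O8 at 1.60 Å. The forecast of 1.72 Å for B9-O8 was 0.12 Å too long, which counts as a hit. The path finishes on B9-O8 at 1.38 Å at the product end of the path.

Geometry is settled, so I move to the energy. Barriers are counted from the minimum at the reactant end of the path; unless something else is named they are given in electronic energy, in the gas phase, at B3LYP-D3(BJ)/def2-TZVP//B3LYP-D3(BJ)/def2-SVP. The step has to pass a 31.2 kcal/mol barrier in electronic energy above the minimum at the reactant end of the path at B3LYP-D3(BJ)/def2-TZVP//B3LYP-D3(BJ)/def2-SVP in the gas phase. The blind forecast of 15.0 kcal/mol for the barrier in electronic energy above the minimum at the reactant end of the path at B3LYP-D3(BJ)/def2-TZVP//B3LYP-D3(BJ)/def2-SVP in the gas phase was 16.2 kcal/mol too low.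

Across the whole step the calculation reports a reaction energy of -12.1 kcal/mol in electronic energy between the minima at the two ends of the path at B3LYP-D3(BJ)/def2-TZVP//B3LYP-D3(BJ)/def2-SVP in the gas phase. The path runs in one stage.

One more question remains, on the look of the saddle point. By bond order is meant the Wiberg bond order in the IAO basis, by charge the IAO charge, at B3LYP-D3(BJ)/def2-SVP. I look at the atoms in pairs. On boron I set 0.50 e on B9 at the reactant end of the path beside 0.55 e on B9 at the transition state. On the oxygen I set -0.38 e on O8 at the reactant end of the path beside -0.39 e on O8 at the transition state. The methylene carbon gives -0.45 e on C1 at the reactant end of the path and -0.43 e on C1 at the transition state.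

Now the bonds themselves. The two bonds at boron show a B9-O8 bond order of 0.62 and a B9-C1 bond order of 0.50. The carbon-carbon and carbon-oxygen bonds show a C1-C5 bond order of 1.32 and a C5-O8 bond order of 1.31. I want the progress of each bond at boron. B9-O8 has made 60% of its change in bond order. B9-C1 has made 44% of its change in bond order. B9-O8 is further along than B9-C1 at the transition state. On average the two forming and breaking bonds stand at 52% of their change in bond order at the transition state, with a synchronicity of 0.85 at the transition state. The blind forecast that the transition state would be central holds: the saddle point is central.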